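In `Br[c:4]1[cH:2][cH:8]o[cH:5]1.FC(F)(F)/[N:9]=[CH:6]/c1ccccc1>>FC(F)(F)[N:9]1[C@H:5]2O[C@H:8]([CH:2]=[C:4]2Br)[C@@H:6]1c1ccccc1`, two bonds have to be made, C8-C6 and C5-N9. As drawn, from left to right, this step is a hetero-Diels-Alder reaction of a diene with a heterodienophile. What else has to change? The drawn structures settle that part. C6-N9 drops to a single bond, C8-C2 drops to a single bond, C4-C5 drops to a single bond, and C2-C4 rises to a double bond. C5 and C8 stay joined through the ring oxygen and are now bridged by N9 and C6. Bromine stays on C4, the trifluoromethyl group on N9 and the phenyl group on C6.

The structures alone give no energies. The saddle point between the two sides was located at B3LYP-D3(BJ)/def2-SVP, and the minima on both sides were optimised there too. At the saddle point the reacting atoms form a ring of six atoms, and the structure is endo, with phenyl as the reference group. Every other level here is a single point on these structures.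

Three questions stand open. How high is the saddle point above the two molecules? Does the whole step give energy back or cost energy? And how far do these two numbers depend on the level?

The level is B3LYP-D3(BJ)/def2-SVP in the gas phase, the energies are given in electronic energy and a barrier is counted from the separated molecules, unless something else is named. The calculation finds a barrier that comes to 22.2 kcal/mol above the separated molecules, in electronic energy at B3LYP-D3(BJ)/def2-SVP in the gas phase. For the balance of the step it has a reaction energy that comes to -2.1 kcal/mol between the separate, relaxed molecules of the two sides, in electronic energy at B3LYP-D3(BJ)/def2-SVP in the gas phase.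

Is one basis set enough to rest on? The single points with another basis set yield a barrier that comes to 26.9 kcal/mol above the separated molecules, in electronic energy at B3LYP-D3(BJ)/def2-TZVP//B3LYP-D3(BJ)/def2-SVP in the gas phase. Going from B3LYP-D3(BJ)/def2-SVP to B3LYP-D3(BJ)/def2-TZVP//B3LYP-D3(BJ)/def2-SVP, in electronic energy in the gas phase, raises the barrier, counted from the separated molecules, by 4.7 kcal/mol. The two sides of the step then stand at a reaction energy that comes to 4.2 kcal/mol between the separate, relaxed molecules of the two sides, in electronic energy at B3LYP-D3(BJ)/def2-TZVP//B3LYP-D3(BJ)/def2-SVP in the gas phase.

And with another functional on the same basis set? Those single points return a barrier that comes to 24.0 kcal/mol above the separated molecules, in electronic energy at ωB97M-V/def2-TZVP//B3LYP-D3(BJ)/def2-SVP in the gas phase. Going from B3LYP-D3(BJ)/def2-SVP to ωB97M-V/def2-TZVP//B3LYP-D3(BJ)/def2-SVP, in electronic energy in the gas phase, raises the barrier, counted from the separated molecules, by 1.8 kcal/mol. For the balance of the step they return a reaction energy that comes to -6.0 kcal/mol between the separate, relaxed molecules of the two sides, in electronic energy at ωB97M-V/def2-TZVP//B3LYP-D3(BJ)/def2-SVP in the gas phase.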